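Look at the reaction as drawn, `N#C[C:7]#[N+:1][O-:8].COC[C:9](C(=O)OC)=[CH2:4]>>COC[C@@:9]1(C(=O)OC)[O:8][N:1]=[C:7](C#N)[CH2:4]1`, and ask which groups sit on the reacting atoms. On the left you have `N#C[C:7]#[N+:1][O-:8]`: C7 carries a cyano group and a triple bond to N1, and N1, with its formal positive charge, is bonded to O8, with its formal negative charge. Its partner is `COC[C:9](C(=O)OC)=[CH2:4]`. What sits on C9? An ester group, a methoxymethyl group and a double bond to C4, and C4 is a methylene end. The step drawn here, read from left to right, is a 1,3-dipolar cycloaddition of a nitrile oxide to an alkene. Which bonds form, then? You draw two new ones: C7-C4 forms at the methylene end, and O8-C9 forms at the substituted end. C4-C9 drops to a single bond. C7-N1 is a triple bond on the left and a double bond on the right, and the product carries no formal charge on N1 or O8. What do you get? You get `COC[C@@:9]1(C(=O)OC)[O:8][N:1]=[C:7](C#N)[CH2:4]1`, with a five-membered ring of O8, N1, C7, C4 and C9. C9 is drawn as a stereocentre of one configuration. A barrier is counted from the separated molecules; a solvent model enters by single points alone, on the geometries optimised in the gas phase; the barriers told here are electronic energies, all at B3LYP-D3(BJ)/def2-SVP. In the gas phase this step's barrier is 8.1 kcal/mol; in a conductor-like polarizable continuum model of toluene it is 8.3 kcal/mol, and the shift is +0.2 kcal/mol. Taking the 1,540 counted steps of the class together, this change of medium moves the barrier by +0.9 kcal/mol in the median; +0.5 kcal/mol to +1.5 kcal/mol covers eight of ten steps; this step belongs to those counted and lies below that span. For a further step that belongs to this class, add 0.9 kcal/mol to the value in the gas phase, and the result estimates that step's barrier in the conductor-like model of toluene; that estimate has a margin of 0.6 kcal/mol, the farthest that the span runs from its median; such a margin leaves the continuum model's own error aside; more than half of the median shift is margin here (0.6 kcal/mol of 0.9 kcal/mol): the direction carries to a further step, the size much less so. Taking this step as the case, 8.1 kcal/mol plus 0.9 kcal/mol is 9.0 kcal/mol, while the conductor-like model of toluene gives 8.3 kcal/mol; the gap, 0.7 kcal/mol, lies outside the margin; without the 0.9 kcal/mol of the rule the gap is 0.2 kcal/mol, the smaller of the two: here the 0.9 kcal/mol takes the estimate further off.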